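The reactant `N[C:7](=[O:8])C[CH:6]([NH2:5])[CH2:4]O` carries a primary amide at one end. Its carbonyl carbon C7 bears an amino group and the oxygen O8, and a methylene group links it to C6. On C6 sit the amine nitrogen N5, which holds H5, and the hydroxymethyl carbon C4. The product `[H]/[N:5]=[CH:6]/C[C:7](N)([OH:8])[CH2:4]O` has C4 on C7, the former H5 on O8, and an imine between N5 and C6.

Which bonds have to change? C6-C4 breaks and C4-C7 forms, so the hydroxymethyl group moves from one carbon to the other. N5-H5 breaks and O8-H5 forms, so the hydrogen moves from nitrogen to oxygen. C6-N5 rises to a double bond, and C7-O8 drops to a single bond. The reacting atoms form a ring of six atoms at the transition state.

What would one expect from the structures alone? The forecaster judged the carbon shift to be the demanding part of the step. It reasoned that the amide carbon should be a poor place for an alkyl group to land. It thought that the amine would help the leaving of C4, and it still expected a costly migration with no strong driving force. On the sequence, the forecaster argued that O8 should become a good acceptor for H5 only once C4 has started to bind to C7. It reasoned likewise that the nitrogen would release H5 only once C6 is giving up C4. The forecaster concluded that C4-C7 would change before N5-H5, in a path with a single transition state that would run in two stages. The forecaster inferred that the transition state would be late, since the skeleton should have rearranged before the hydrogen moves.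

Two conventions are needed to follow the path: bond orders are Wiberg bond orders in the IAO basis, and unless something else is named, an energy here is an electronic energy at B3LYP-D3(BJ)/def2-SVP in the gas phase, and a barrier is counted from the minimum at the reactant end of the path.

Where do the atoms stand near the reactant end of the stretch? The things to look at are the carbon-carbon bond at C6 and the distance from H5 to the oxygen: 4% into the stretch of the path in which the bonds change, the electronic energy at B3LYP-D3(BJ)/def2-SVP in the gas phase stands at 26.6 kcal/mol above the minimum at the reactant end of the path; C4-C7 is 2.57 Å long (bond order 0.02), O8-H5 is 1.98 Å long (0.04), C6-C4 is 1.86 Å long (0.83), N5-H5 is 1.02 Å long (0.88).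

How high is the top? The path's own summit amounts to a 74.2 kcal/mol barrier in electronic energy above the minimum at the reactant end of the path at B3LYP-D3(BJ)/def2-SVP in the gas phase. A single-point energy on the same geometries yields a 79.9 kcal/mol barrier in electronic energy above the minimum at the reactant end of the path at ωB97M-V/def2-TZVP//B3LYP-D3(BJ)/def2-SVP in the gas phase. On the height, the blind forecast of 55.0 kcal/mol for the barrier in electronic energy above the minimum at the reactant end of the path at B3LYP-D3(BJ)/def2-SVP in the gas phase lies 19.2 kcal/mol under the calculated value.

Where on the path does that summit lie? In the computed profile the transition state lies at 59% of the stretch of the path in which the bonds change. The blind forecast that the transition state would be late does not hold: judged by how far the bond changes have come, the transition state is central.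

In which sequence do the bonds change? For the old carbon-carbon bond and the hydrogen, the calculation finds that along the path C6-C4 changes before N5-H5, and along the path O8-H5 lags behind C6-C4. The two bonds to H5 can be set side by side as well: along the path N5-H5 and O8-H5 change together. Regarding the new carbon-carbon bond and the nitrogen's hydrogen, the blind forecast that C4-C7 would change before N5-H5 along the path stays open: the calculation does not settle it. As to the shape of the path, the forecast that the path would run in two stages does not hold: the path runs in one stage.

What remains is the product end, where the place of H5 and the length of the new bond at C7 are the things to look at: 99% into the stretch of the path in which the bonds change, the electronic energy at B3LYP-D3(BJ)/def2-SVP in the gas phase stands at 40.7 kcal/mol above the minimum at the reactant end of the path; C4-C7 is 1.63 Å long (bond order 0.90), O8-H5 is 1.01 Å long (0.71), C6-C4 is 2.67 Å long (0.01), N5-H5 is 1.66 Å long (0.17).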